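The forecaster could see the drawn structures, and it could see which bonds change. It could see no energy, no length and no bond order from the calculation. The reaction as drawn is `CC[B:6](CC)[CH2:9][C:3](C(C)C)=[O:1]>>CC[B:6](CC)[O:1][C:3](C(C)C)=[CH2:9]`. As drawn, from left to right, this step is a 1,3-shift of boron from carbon to oxygen in an alpha-boryl ketone.

Everything happens inside one molecule, and the left and right sides hold the same atoms. On the left, B6 carries two ethyl groups and is bonded to the methylene carbon C9. C9 is joined to the carbonyl carbon C3, which also bears an isopropyl group and a double bond to O1. On the right, B6 still carries its two ethyl groups but is bonded to O1. So B6-C9 breaks and B6-O1 forms. C3-O1 drops to a single bond, and C9-C3 rises to a double bond.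

The forecaster pictured the oxygen lone pair feeding the vacant orbital on boron. It expected this donation to begin even in the reactant, and it reasoned that this would lower the cost of the shift. The forecaster reasoned that the isopropyl group would make the oxygen somewhat more basic. The forecaster argued that the bond from boron to oxygen would be far stronger than the bond from boron to carbon, and it concluded that the step should be clearly exothermic with a low barrier. The forecaster inferred that a downhill step should have an early transition state. It expected the bond from boron to carbon to be only moderately stretched there, and it expected the bond from boron to oxygen to be still fairly long.

That leaves the height of the barrier, the two boron bond lengths and the look of the transition state to be settled. Turning to the calculation, here the level is ωB97M-V/def2-TZVP//B3LYP-D3(BJ)/def2-SVP in the gas phase, energies are told in electronic energy and a barrier is measured from the minimum at the reactant end of the path, save where something else is named. For the whole step the calculation has a reaction energy of -15.9 kcal/mol between the minima at the two ends of the path, in electronic energy at ωB97M-V/def2-TZVP//B3LYP-D3(BJ)/def2-SVP in the gas phase. The path runs in one stage. To get across, the molecule has to clear a barrier of 7.6 kcal/mol above the minimum at the reactant end of the path, in electronic energy at ωB97M-V/def2-TZVP//B3LYP-D3(BJ)/def2-SVP in the gas phase. The blind forecast of 12.0 kcal/mol for the barrier in electronic energy above the minimum at the reactant end of the path at ωB97M-V/def2-TZVP//B3LYP-D3(BJ)/def2-SVP in the gas phase proved 4.4 kcal/mol too high.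

For the bond that breaks, the structures along the path give a B6-C9 distance of 1.59 Å at the reactant end of the path and a B6-C9 distance of 1.93 Å at the transition state. On this bond, the forecast of 1.95 Å for B6-C9 proved 0.02 Å too long, which counts as a hit. The bond that forms shows a B6-O1 distance of 1.37 Å at the product end of the path and a B6-O1 distance of 1.55 Å at the transition state. The forecast of 1.85 Å for B6-O1 proved 0.30 Å too long.

The motion across the top comes next: the saddle point has a single imaginary frequency of 423i cm-1, and of the stretching of the two forming and breaking bonds in the imaginary mode, B6-C9 makes up 87%.

For the look of the transition state, the charges are IAO charges and the bond orders are of Wiberg's kind, in the IAO basis, at B3LYP-D3(BJ)/def2-SVP. The two bonds to boron show a B6-O1 bond order of 0.74 at the transition state and a B6-C9 bond order of 0.51. The carbon and oxygen framework shows a C9-C3 bond order of 1.36 and a C3-O1 bond order of 1.32. Boron has 0.36 e on B6 at the reactant end of the path and 0.32 e on B6 at the transition state. Oxygen has -0.42 e on O1 at the reactant end of the path and -0.36 e on O1 at the transition state. Counted along the path, B6-O1 has made 61% of its change in bond order, and B6-C9 has made 47% of its change in bond order. On average the two forming and breaking bonds stand at 54% of their change in bond order. The blind forecast that the transition state would be early does not hold: the transition state is central.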